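`c1c([NH2:2])nc(SCC2CCCCC2)n[c:4]1[Br:5].[Cu:1]<-1([N:3]2C(=[O:6])CCC2)<-[n]2ccc(cc2-c2[n]1ccc(C(C)(C)C)c2)C(C)(C)C`

A: The organic partner is a six-membered ring holding two nitrogens. Bromine Br5 is bonded to C4, the ring carbon beside one of those nitrogens, and the same ring carries an amino group with H2 and a cyclohexylmethyl thioether. Here is the step: `c1c([NH2:2])nc(SCC2CCCCC2)n[c:4]1[Br:5].[Cu:1]<-1([N:3]2C(=[O:6])CCC2)<-[n]2ccc(cc2-c2[n]1ccc(C(C)(C)C)c2)C(C)(C)C>>[Cu:1]<-1([Br:5])([N:3]2CCCC2=[O:6])(<-[n]2c(-c3cc(cc[n]13)C(C)(C)C)cc(C(C)(C)C)cc2)[c:4]1cc([NH2:2])nc(n1)SCC1CCCCC1`

B: The two molecules lie together as one complex at the start. Where is that ring bound, then?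

A: At the start the aryl halide lies beside the complex and is not bound to Cu1, so the barrier holds its whole approach.

B: And what sits on the metal?

A: At the start Cu1 bears di-tert-butylbipyridine and a deprotonated pyrrolidinone. The pyrrolidinone is a five-membered ring bonded to Cu1 through N3, with O6 as its carbonyl oxygen. Each pyridine ring of the bipyridine holds one tert-butyl group. An arrow in the drawing is a bond whose two electrons come from the ligand.

B: What happens here is an oxidative addition of an aryl halide to a neutral copper complex. By the drawing, Cu1-C4 and Cu1-Br5 form while C4-Br5 breaks.

A: The neural network potential OrbMol v2 supplied both geometries and energies. All three points were treated with paired spins, as a singlet.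

B: What did the forecast say?

A: The forecaster had the drawing, the kind of step, the method and a note on the starting form, but no number. The forecaster judged Cu1 an electron-rich, neutral centre, fed by the bipyridine nitrogens and further by the anionic lactam nitrogen N3, yet it expected copper to resist giving up its filled d shell and the step to stay costly. It reasoned that the aryl partner helped considerably, with C4 next to a ring nitrogen in an electron-poor diazine, a lowered carbon-bromine antibonding orbital and a concerted attack with some nucleophilic-substitution character. It judged that the amino and thioether donors offset this only modestly and that the remote tert-butyl groups mainly added dispersion. It expected a hydrogen bond between H2 and O6 to stabilise the starting complex and to add slightly to the barrier as it weakened on the way to the saddle point. The forecaster reasoned that the crowded product, despite strong copper-carbon and copper-bromine bonds, would end mildly uphill, given its high-energy metal centre and lost hydrogen bond. It therefore expected a fairly late saddle point, with the copper-carbon bond almost formed and C4-Br5 only moderately stretched.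

B: What did the calculation give for the energies?

A: OrbMol v2 approximates ωB97M-V/def2-TZVPD, and a small network taught at this level on similar steps corrected its electronic energies. Zero-point energy is left out of the electronic energies. Counting starts at the starting form, with gas-phase electronic energy. This step has a barrier of 30.9 kcal/mol. The barrier is counted from one conformer and arrangement of the partners, and a lower one may exist. The guess of 24.0 kcal/mol for the barrier was 6.9 kcal/mol too low.

B: And the finish?

A: The second minimum sits 23.1 kcal/mol above the first, which leaves 7.8 kcal/mol for the reverse step. The forecast of 6.0 kcal/mol for the end minus the start proved 17.1 kcal/mol too low. There Cu1 holds C4, Br5, N3 and both bipyridine nitrogens.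

B: How do the bonds at the moving atoms run?

A: At the outset C4-Br5 is 1.91 Å, at the top 2.27 Å, at the finish 2.94 Å. On C4-Br5 at the saddle the forecaster said 2.15 Å, which is 0.12 Å too short. Cu1-C4 moves from 2.02 Å at the top to 1.89 Å at the finish. The guess of 2.00 Å for Cu1-C4 in the transition structure lay 0.02 Å too short. At the top Cu1-Br5 is 2.38 Å, at the finish 2.33 Å. Cu1-N3 is 1.95 Å at the top and 1.88 Å at the finish.

B: What of the angles at Cu1?

A: The angle C4-Cu1-Br5 passes from 61° at the top to 88° at the finish, and the angle N3-Cu1-C4 passes from 89° at the top to 81° at the finish.

B: And the contact between the amino group and the carbonyl oxygen?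

A: H2···O6 runs from 1.9 Å through 3.1 Å at the top to 4.6 Å. The remaining steps of the cycle were not computed. At the end of this step one nitrogen of the chelating ligand is held only loosely by copper.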